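Read the reactant `C[CH:8]([C:9](=O)O)[CH2:3][OH:7]` as drawn. C8 is the branching carbon: it bears a methyl group, the carboxyl carbon C9 and the methylene carbon C3. C3 in turn bears the hydroxyl oxygen O7. C9 has its carbonyl oxygen and its own hydroxyl group. On the product side stand `C[CH:8]=[CH2:3]` and `O=[C:9](O)[OH:7]`.

Setting the two sides next to each other gives the list of changes. C9-O7 forms. C8-C9 breaks. C3-O7 breaks. C8-C3 rises to a double bond. The four atoms C3, C8, C9 and O7 make up a ring of four at the saddle point, so the hydroxyl group is handed from C3 to the carboxyl carbon within one small ring.

What would one guess from the drawing alone? A forecaster who saw only the structures expected a costly step. The forecaster reasoned that a four-membered ring would give poor orbital alignment for exchanging the bonds. It reasoned that a carbon-oxygen single bond at a saturated carbon should be hard to break, since C3 would offer no low-lying acceptor. The forecaster thought that the carboxyl carbon would be a willing partner for the incoming oxygen. The forecaster judged C3-O7 to have the least assistance, so it expected O7 to be well detached from C3 but only partly attached to C9. The forecaster therefore expected a long C3-O7 distance and a somewhat shorter C9-O7 distance that should still be well away from a finished bond.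

Now the geometry of the ring. The saddle point shows 1.57 Å for C9-O7 and 1.84 Å for C8-C9 and 1.98 Å for C3-O7 at the transition state. On the breaking carbon-oxygen bond, the forecast of 2.00 Å for C3-O7 came out 0.02 Å too long, which counts as a hit. On the new carbon-oxygen bond, the forecast of 1.85 Å for C9-O7 came out 0.28 Å too long.

Distances alone leave open how far each bond has changed, and for that bond orders are needed; charges are IAO charges and bond orders are Wiberg bond orders in the IAO basis, at B3LYP-D3(BJ)/def2-SVP on the data set's geometries. On how far each has come: C9-O7 has made 63% of its change in bond order at the transition state, and C3-O7 has made 64% of its change in bond order. The carbon-carbon bond is the third to ask about: C8-C9 has made 44% of its change in bond order. On the two carbon-oxygen bonds set against each other: the blind forecast that C3-O7 would be further along than C9-O7 at the transition state does not hold: C3-O7 and C9-O7 are about equally far along at the transition state. The calculation also gives C8-C3 with a bond order of 1.30 at the transition state, which speaks for the growing alkene. For the ring as a whole, the saddle point is central, and the calculation gives a synchronicity of 0.89 at the transition state.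

Where does the charge sit in this ring? The calculation puts 0.60 e on C9 at the transition state and -0.51 e on O7, with -0.20 e on C8.

That leaves the energies. A word on conventions: what follows is electronic energy at B3LYP-D3/TZVP in the gas phase wherever nothing else is named, with each barrier counted from the reactant as the data set optimised it on its own. The energies are the RGD1 data set's own, at B3LYP-D3/TZVP; the set assigned the saddle point to this reaction with a trained classifier and reports no path followed from it at a DFT level; bond orders and charges are ours, at B3LYP-D3(BJ)/def2-SVP on the data set's geometries. The calculation gives a 70.1 kcal/mol barrier in electronic energy at B3LYP-D3/TZVP in the gas phase (above the reactant as the data set optimised it on its own). On that height, the blind forecast of 66.0 kcal/mol for the barrier in electronic energy at B3LYP-D3/TZVP in the gas phase (above the reactant as the data set optimised it on its own) came out 4.1 kcal/mol too low. For the two sides set against each other the calculation gives a reaction energy of 23.8 kcal/mol in electronic energy at B3LYP-D3/TZVP in the gas phase (between the molecules of the two sides, each as the data set optimised it on its own). For the way back, propene and carbonic acid face a reverse barrier of 46.3 kcal/mol in electronic energy at B3LYP-D3/TZVP in the gas phase (above the separate products, each as the data set optimised it on its own).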